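Notes to self, drawing first: in `COC(=O)[C:7]1=[C:6](C(=O)OC)[N:8](C)[C:5](=[O:9])[C:4]1=[O:1]>>COC(=O)[C:7](/[C:6](C(=O)OC)=[N:8]/C)=[C:4]=[O:1].[C-:5]#[O+:9]` the ring nitrogen N8 carries a methyl group, C6 and C7 each carry a methyl ester group, and C4 and C5 are both carbonyl carbons, with O1 on C4 and O9 on C5.

The step drawn here, read from left to right, is a loss of carbon monoxide from a pyrrole-2,3-dione to an imidoylketene.

The reactant is a single five-membered ring of four carbons and one nitrogen, with a ring double bond between the two carbons that bear the esters. The products are two separate molecules, an open-chain imidoylketene and carbon monoxide. Two bonds break, N8-C5 and C5-C4, and these are the two ring bonds of C5. No bond forms between atoms that were unbonded in the reactant. Breaking them opens the ring and releases C5 with O9 as carbon monoxide, drawn with a negative charge on C5 and a positive charge on O9. In the open chain, N8-C6 rises to a double bond, which gives the imine part of the product. C4-C7 also rises to a double bond, while C7-C6 drops to a single bond. C4 ends as the central carbon of the ketene unit, double-bonded on both sides. C5-O9 is drawn double in the ring and triple in the carbon monoxide.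

In this class one molecule becomes two; the level is B3LYP-D3(BJ)/def2-SVP in the gas phase, for geometries and harmonic frequencies too; both reaction energies are differences between the separate, relaxed molecules of the two sides, product side less reactant side; 298.15 K, every species an ideal gas at 1 atm. A correction of -15.9 kcal/mol leads from this step's reaction energy of 37.0 kcal/mol in electronic energy to 21.1 kcal/mol in free energy. One molecule ends as two, so vibration has turned into free motion: the entropy term alone comes to -12.9 kcal/mol; the remaining -3.0 kcal/mol of the correction comes from zero-point energy and thermal enthalpy. For the 8,144 computed steps of whatever class in which one molecule becomes two, the largest with 24 non-hydrogen atoms, the corrections have their median at -15.1 kcal/mol; -17.1 kcal/mol to -13.3 kcal/mol holds four in five; for a step whose class is not counted, that gives: electronic reaction energy less 15.1 kcal/mol, margin 2.0 kcal/mol. That margin comes from the steps counted, most of which lose a small molecule, and does not hold for every class: many steps that split a molecule take off about 18 kcal/mol. -16.5 kcal/mol is the median correction of 226 counted steps of this one class; four in five of them lie from -17.0 kcal/mol to -15.8 kcal/mol; this step's own correction lies inside that range. Knowing the class sharpens the estimate: take 16.5 kcal/mol off the electronic reaction energy of a further step to reach the one in free energy, margin 0.7 kcal/mol (how far that range reaches from its median); such a margin covers the correction alone and says nothing of how accurate either reaction energy is. On this step the coarser rule gives 21.9 kcal/mol against 21.1 kcal/mol computed: 0.8 kcal/mol apart, inside the coarser rule's margin of 2.0 kcal/mol. By the class's rule the estimate is 37.0 kcal/mol less 16.5 kcal/mol, or 20.5 kcal/mol: a gap of 0.6 kcal/mol to the computed 21.1 kcal/mol, inside that rule's margin of 0.7 kcal/mol; of the two the class's rule lands nearer. On the same geometries the more reliable ωB97M-V/def2-TZVP gives this step an electronic reaction energy of +26.4 kcal/mol.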